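`Clc1ccc([CH:6]=[N+:1]=[N-:9])cc1.CCOC[C:5]#[CH:7]`

The groups that matter sit directly on the atoms that must react. In the diazo partner, C6 bears one hydrogen and a para-chlorophenyl ring and is bound to N1, which in turn carries the terminal N9. In the alkyne, the internal carbon C5 bears an ethoxymethyl arm and the terminal carbon C7 bears a hydrogen. The step as drawn is `Clc1ccc([CH:6]=[N+:1]=[N-:9])cc1.CCOC[C:5]#[CH:7]>>CCOC[C:5]1=[CH:7][N:9]=[N:1][C@H:6]1c1ccc(Cl)cc1`.

As drawn, from left to right, this step is a 1,3-dipolar cycloaddition of a diazo compound to an alkyne.

Two bonds form, C6-C5 and N9-C7. C6-N1 drops to a single bond, and C5-C7 stands as a double bond in the product. The new five-membered ring runs through C5, C7, N9, N1 and C6, and C6 is its one saturated carbon.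

From these structures the forecaster reasoned that the ether arm activated the alkyne only weakly. The forecaster judged that the chlorophenyl group made the dipole somewhat less reactive than a simple diazo partner. Both effects should push the barrier upward. The forecaster expected a strong release of energy on closing the ring. It reasoned that two single bonds would take the place of two pi bonds. The forecaster expected that loss of the dipole's delocalization would temper this release.

How high is the climb to the saddle point? What follows is electronic energy at ωB97M-V/def2-TZVP on geometries from B3LYP-D3(BJ)/def2-SVP in the gas phase, with each barrier counted from the separated molecules, wherever nothing else is named. The calculation places the saddle point at a 14.0 kcal/mol barrier above the separated molecules, in electronic energy at ωB97M-V/def2-TZVP//B3LYP-D3(BJ)/def2-SVP in the gas phase. The blind forecast of 16.0 kcal/mol for the barrier in electronic energy above the separated molecules at ωB97M-V/def2-TZVP//B3LYP-D3(BJ)/def2-SVP in the gas phase proved 2.0 kcal/mol too high, which counts as a hit.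

The same structures can be evaluated with other methods: on the geometries optimised at B3LYP-D3(BJ)/def2-SVP, the saddle point's and those of the minima on both sides, the barrier in electronic energy above the separated molecules in the gas phase comes to 9.4 kcal/mol at B3LYP-D3(BJ)/def2-SVP, 7.8 kcal/mol at B3LYP-D3(BJ)/6-31G(d), 16.0 kcal/mol at M06-2X/def2-TZVP, 12.4 kcal/mol at ωB97X-D/def2-SVP and 14.0 kcal/mol at ωB97M-V/def2-TZVP. Each value can then be read against the one from the geometry's own method. In one case, set against B3LYP-D3(BJ)/def2-SVP, B3LYP-D3(BJ)/6-31G(d)//B3LYP-D3(BJ)/def2-SVP lowers the barrier, counted from the separated molecules, by 1.6 kcal/mol; both barriers are in electronic energy in the gas phase. In another, set against B3LYP-D3(BJ)/def2-SVP, M06-2X/def2-TZVP//B3LYP-D3(BJ)/def2-SVP raises the barrier, counted from the separated molecules, by 6.6 kcal/mol; both barriers are in electronic energy in the gas phase. In a third, set against B3LYP-D3(BJ)/def2-SVP, ωB97X-D/def2-SVP//B3LYP-D3(BJ)/def2-SVP raises the barrier, counted from the separated molecules, by 3.0 kcal/mol; both barriers are in electronic energy in the gas phase.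

The continuum media come last, in two pairs. For the first pair, going from the gas phase to a conductor-like polarizable continuum model of acetonitrile at B3LYP-D3(BJ)/def2-SVP, in electronic energy, raises the barrier, counted from the separated molecules, by 2.9 kcal/mol, while going from the gas phase to the SMD (solvation model based on density) continuum model of acetonitrile at B3LYP-D3(BJ)/def2-SVP, in electronic energy, raises the barrier, counted from the separated molecules, by 2.7 kcal/mol. For the second pair, going from the gas phase to a conductor-like polarizable continuum model of toluene at B3LYP-D3(BJ)/def2-SVP, in electronic energy, raises the barrier, counted from the separated molecules, by 1.6 kcal/mol, while going from the gas phase to the SMD (solvation model based on density) continuum model of toluene at B3LYP-D3(BJ)/def2-SVP, in electronic energy, raises the barrier, counted from the separated molecules, by 1.7 kcal/mol.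

Where does the step lead? The path closes with a -49.1 kcal/mol reaction energy between the minima at the two ends of the path, in electronic energy at ωB97M-V/def2-TZVP//B3LYP-D3(BJ)/def2-SVP in the gas phase. Beside it stands a -43.9 kcal/mol reaction energy between the minima at the two ends of the path, in electronic energy at B3LYP-D3(BJ)/def2-SVP in the gas phase. A third figure is a -53.8 kcal/mol reaction energy between the separate, relaxed molecules of the two sides, in electronic energy at ωB97M-V/def2-TZVP//B3LYP-D3(BJ)/def2-SVP in the gas phase. The blind forecast of -38.0 kcal/mol for the reaction energy in electronic energy between the separate, relaxed molecules of the two sides at ωB97M-V/def2-TZVP//B3LYP-D3(BJ)/def2-SVP in the gas phase proved 15.8 kcal/mol too high.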